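The forecaster thought first of a formyl carbon that walks along a chain of three carbons. The reaction is `[H]/N=[C:6](\[CH:1]=O)[C:7](CN)=[CH2:2]>>N=[C:6]=[C:7](CN)[CH2:2][CH:1]=O`. In the reactant `[H]/N=[C:6](\[CH:1]=O)[C:7](=[CH2:2])CN` the aldehyde carbon C1 is bonded to the imine carbon C6. C6 is bonded to C7, which bears the aminomethyl group, and C7 carries the terminal methylene C2. In the product `N=[C:6]=[C:7](CN)[CH2:2][CH:1]=O` the aldehyde carbon sits on C2.

Which bonds have to change? C1-C2 forms and C6-C1 breaks. C7-C2 drops to a single bond, and C6-C7 rises to a double bond. The nitrogen stays doubly bonded to C6, so that C6 ends with two double bonds. The four reacting atoms C1, C6, C7 and C2 close a ring of four atoms at the transition state.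

How high should the barrier be? The forecaster reasoned that a thermal shift of a carbon across such a framework would be unfavourable. It thought that the carbonyl group on the migrating carbon could interact with the three-carbon unit during the transit and so soften the penalty. The forecaster argued that the migrating carbon would still have to hang between two weak partial bonds. The nitrogen on C6 and the aminomethyl group on C7 were expected to give no stabilisation beyond what the reactant already has. The forecaster judged that the product would lie somewhat above the reactant, and it reasoned that this should push the barrier up further.

What should the saddle point look like? The forecaster expected both partial bonds to be stretched to a similar extent. It reasoned that bond making would trail in a shift that costs energy, so the forming bond should be the slightly longer one, but as a rule that premise is mistaken: by Hammond's postulate, an uphill step tends to have bond making further advanced. The forecaster concluded that two balanced partial bonds would make the transition state central.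

Now the geometry of the optimised saddle point, starting with the new bond. The product end of the path has C1-C2 measuring 1.51 Å at the product end of the path, and the saddle point shows C1-C2 measuring 1.96 Å at the transition state. The forecast of 2.15 Å for C1-C2 came out 0.19 Å too long.

The departing bond comes next. It starts as C6-C1 measuring 1.51 Å at the reactant end of the path, and the saddle point has C6-C1 measuring 1.91 Å at the transition state. For this length, the forecast of 2.05 Å for C6-C1 came out 0.14 Å too long, which counts as a hit.

How do the two distances stand to one another? C1-C2 at the transition state, 1.96 Å, is longer than C6-C1, 1.91 Å. The motion across the saddle point belongs to a single imaginary frequency of 751i cm-1. Within that mode, C1-C2 makes up 62% of the stretching of the two forming and breaking bonds in the imaginary mode.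

How far has each bond come? A convention is needed here: the bond orders are of Wiberg's kind, in the IAO basis and the charges are IAO charges, at B3LYP-D3(BJ)/def2-SVP. The computed structure carries a bond order of 0.47 for C1-C2 at the transition state and a bond order of 0.44 for C6-C1. The carbon backbone shows a bond order of 1.19 for C6-C7 and a bond order of 1.22 for C7-C2. In terms of progress, C1-C2 has covered 47% of the way to its product bond order, and C6-C1 has covered 56% of the way to its product bond order. On average the two forming and breaking bonds stand at 51% of their change in bond order. The calculation also yields a synchronicity of 0.91 at the transition state, and along the path C6-C1 and C1-C2 change together. As to where the saddle point lies on the path, the blind forecast that the transition state would be central holds: the transition state is central.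

What remains is the energy. For what follows, the level is ωB97M-V/def2-TZVP//B3LYP-D3(BJ)/def2-SVP in the gas phase and the energies are given in electronic energy, unless something else is named; a barrier is counted from the minimum at the reactant end of the path. Between the two ends the calculation finds a reaction energy in electronic energy between the minima at the two ends of the path at ωB97M-V/def2-TZVP//B3LYP-D3(BJ)/def2-SVP in the gas phase that comes to 3.9 kcal/mol. The climb to the four-atom ring is a barrier in electronic energy above the minimum at the reactant end of the path at ωB97M-V/def2-TZVP//B3LYP-D3(BJ)/def2-SVP in the gas phase that comes to 62.6 kcal/mol. The blind forecast of 40.0 kcal/mol for the barrier in electronic energy above the minimum at the reactant end of the path at ωB97M-V/def2-TZVP//B3LYP-D3(BJ)/def2-SVP in the gas phase came out 22.6 kcal/mol too low.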